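Student: How high is the barrier for `C[C:2](=O)[O:1]/[CH:5]=[CH:3]\[CH:9]=[N:6]\Cc1ccccc1>>C[C:2](=O)[N:6](Cc1ccccc1)/[CH:9]=[CH:3]\[CH:5]=[O:1]`, and what does its transition state look like?

Tutor: The forecaster thought that the imine nitrogen N6 would attack the acetyl carbon C2 with its lone pair and that O1 would detach meanwhile. As drawn, from left to right, this step is a 1,5-shift of an acyl group from oxygen to nitrogen.

Let us read the drawing slowly. On the left, O1 carries the acetyl group at one end of a three-carbon chain, C5, C3 and C9. N6 stands at the other end of that chain with its benzyl group. On the right, the acetyl group sits on N6 and O1 is a carbonyl oxygen on C5. So N6-C2 forms and O1-C2 breaks. Along the chain, C5-O1 rises to a double bond and C3-C5 drops to a single bond, while C9-C3 rises to a double bond and N6-C9 drops to a single bond.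

Now follow the forecaster's path from those structures to a barrier. The forecaster judged N6 to be a moderate nucleophile. The forecaster mistakenly reasoned that conjugation with the chain would draw electron density away from N6, when in fact it pushes density towards N6, and from that premise concluded that the attack would be less than strongly activated. On the departing side, the forecaster expected the new aldehyde carbonyl at C5 to be a good sink for the negative charge developing on O1. The forecaster assumed that the gas phase would offer no outside stabilisation to a charge-separated transition state. From these points the forecaster inferred a height for the barrier.

The geometry came next in that reasoning. The forecaster pictured C2 passing through a tetrahedral-like arrangement with N6 and O1 both partly bonded to it. The forecaster expected N6-C2 to be a bit longer than O1-C2 at the transition state. The forecaster judged the transition state central because both bonds should be substantially partial.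

Now we can turn to the calculation. It locates a saddle point with a single imaginary frequency of 313i cm-1. In that mode, N6-C2 makes up 73% of the stretching of the two forming and breaking bonds in the imaginary mode, and O1-C2 makes up 27% of the stretching of the two forming and breaking bonds in the imaginary mode.

How high is that saddle point? Unless something else is named, an energy here is an electronic energy with zero-point energy at ωB97M-V/def2-TZVP on geometries from B3LYP-D3(BJ)/def2-SVP in the gas phase, and a barrier is counted from the minimum at the reactant end of the path. In the calculation, on the geometries optimised at B3LYP-D3(BJ)/def2-SVP, the saddle point's and those of the minima on both sides, the barrier in electronic energy with zero-point energy above the minimum at the reactant end of the path in the gas phase comes to 5.4 kcal/mol at B3LYP-D3(BJ)/def2-SVP, 3.9 kcal/mol at PBE0-D3(BJ)/def2-SVP, 6.9 kcal/mol at ωB97X-D/6-311+G(d,p), 6.2 kcal/mol at ωB97X-D/def2-SVP and 7.5 kcal/mol at ωB97M-V/def2-TZVP. For the barrier, the blind forecast of 24.0 kcal/mol for the barrier in electronic energy with zero-point energy above the minimum at the reactant end of the path at ωB97M-V/def2-TZVP//B3LYP-D3(BJ)/def2-SVP in the gas phase came out 16.5 kcal/mol too high.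

Continuum media come next. Going from the gas phase to a conductor-like polarizable continuum model of acetonitrile at B3LYP-D3(BJ)/def2-SVP, in electronic energy, lowers the barrier, counted from the reactant at its lowest located minimum, by 1.6 kcal/mol. Going from the gas phase to a conductor-like polarizable continuum model of toluene at B3LYP-D3(BJ)/def2-SVP, in electronic energy, moves the barrier, counted from the reactant at its lowest located minimum, by 0.8 kcal/mol, which counts as about the same. Between the two ends, the calculation arrives at a reaction energy of -9.8 kcal/mol in electronic energy with zero-point energy between the minima at the two ends of the path at ωB97M-V/def2-TZVP//B3LYP-D3(BJ)/def2-SVP in the gas phase.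

What about the geometry? The path opens with O1-C2 measuring 1.40 Å at the reactant end of the path, and it closes with N6-C2 measuring 1.41 Å at the product end of the path. The optimised saddle point has N6-C2 measuring 1.88 Å at the transition state. The forecast of 2.05 Å for N6-C2 came out 0.17 Å too long. On the breaking side stands O1-C2 measuring 1.58 Å. The forecast of 1.90 Å for O1-C2 came out 0.32 Å too long.

How far have the bonds come at that point? Bond orders are Wiberg bond orders in the IAO basis and charges are IAO charges, at B3LYP-D3(BJ)/def2-SVP. The saddle point shows N6-C2 with a bond order of 0.44 at the transition state and O1-C2 with a bond order of 0.66. Along the chain we find C9-C3 with a bond order of 1.21 and C5-O1 with a bond order of 1.28, next to N6-C9 with a bond order of 1.69 and C3-C5 with a bond order of 1.55.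

The charges need their reactant values beside them. The reactant end of the path has a charge of -0.27 e on N6 at the reactant end of the path and a charge of 0.55 e on C2. The saddle point has a charge of -0.18 e on N6 at the transition state and a charge of 0.51 e on C2.

Measured against the whole change, N6-C2 has covered 39% of the way to its product bond order, and O1-C2 has covered 31% of the way to its product bond order. The two forming and breaking bonds have made 35% of their change in bond order on average. As for the position of the saddle point along the path, the blind forecast that the transition state would be central does not hold: the saddle point is early.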